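`C[C:9]1=[CH:3][C@@H:2](C)[S:7](=O)(=O)[CH2:6]1`

Groups at the reacting atoms, as drawn: C2 carries a methyl group and one hydrogen and is a stereocentre, C6 is a methylene, S7 between them carries two oxo oxygens, and C9, next to C6, carries a methyl group. The whole step: `C[C:9]1=[CH:3][C@@H:2](C)[S:7](=O)(=O)[CH2:6]1>>C[C:9](/[CH:3]=[CH:2]/C)=[CH2:6].O=[S:7]=O`. The step drawn here, read from left to right, is a cheletropic loss of sulfur dioxide from a 3-sulfolene to a diene. On the left stands one molecule, `C[C:9]1=[CH:3][C@@H:2](C)[S:7](=O)(=O)[CH2:6]1`, a five-membered ring. On the right stand two: the diene `[CH2:6]=[C:9](C)/[CH:3]=[CH:2]/C` and sulfur dioxide `O=[S:7]=O`, which holds S7. Two bonds break, C2-S7 and C6-S7. C2-C3 rises to a double bond, drawn trans, with the methyl group on C2 on one side and C9 on the other. C9-C6 rises to a double bond and gives the diene a methylene end. C3-C9, the double bond of the ring, drops to a single bond and links the two new double bonds. All energies are electronic energies in the gas phase; by reaction energy is meant the difference between the separate, relaxed molecules of the two sides; one set of geometries, optimised at B3LYP-D3(BJ)/def2-SVP, serves both levels. This step's reaction energy is 17.2 kcal/mol at M06-2X/def2-TZVP and 17.9 kcal/mol at ωB97M-V/def2-TZVP: a shift of +0.7 kcal/mol. Within the class, over 493 counted steps, shifts run from +0.4 kcal/mol to +1.5 kcal/mol in eight cases of ten, with a median of +0.8 kcal/mol; this step is among those counted and lies inside that span. For a further step in this class, the class's rule gives its reaction energy at ωB97M-V/def2-TZVP as the one at M06-2X/def2-TZVP plus 0.8 kcal/mol, allowing 0.7 kcal/mol (how far the span above reaches from its median); that margin is on the change of level alone. Applied to this step, the rule turns 17.2 kcal/mol into 18.0 kcal/mol (plus 0.8 kcal/mol); at ωB97M-V/def2-TZVP the calculation gives 17.9 kcal/mol, 0.1 kcal/mol away, inside the margin.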